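What a forecaster could see in this case was the drawn reaction: the structures and the bonds that change. What it could not see was any number from the calculation. The step is drawn as `C(=O)([C@:3](Cc1ccc(c(c1)O)O)([O:1][C:9](=[O:5])C)[C@@H:4](OC(/C=C/c1ccc(c(O)c1)O)=O)C(=O)O)O>>[OH:5][C:9](C)=[O:1].c1(O)c(cc(cc1)/C=C/C(=O)O/[C:4](C(=O)O)=[C:3](/C(=O)O)Cc1ccc(c(O)c1)O)O`.

The drawing shows a loss of acetic acid from an acetate.

In the reactant, C3 bears the acetate through O1, together with a carboxylic acid group and a methylene group that carries a dihydroxyphenyl ring. Its neighbour C4 bears H4, a second carboxylic acid group and an acyloxy group. The acetate joins C9 to both O1 and the carbonyl oxygen O5. The drawing shows that O5-H4 forms, while O1-C3 and C4-H4 break. C9-O5 falls to a single bond, C9-O1 becomes a double bond, and C3-C4 rises to a double bond. The products are acetic acid, with the former H4 on O5, and an alkene between C3 and C4.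

The forecaster reasoned that breaking of O1-C3 would run ahead of the proton transfer. It reasoned that C3 would carry some positive charge and the acetate some negative charge. The forecaster thought that a tertiary C3 with a benzyl-type substituent should lower the barrier relative to a simple primary acetate. It judged that the carboxylic acid group on C3 would remove much of that advantage. The forecaster argued that the carboxylic acid and acyloxy groups on C4 would make H4 more acidic and promote earlier proton transfer. The forecaster assumed that the gas-phase electronic barrier would sit toward the upper part of the range it had in mind. The forecaster expected a strongly stretched O1-C3 in the transition state, reflecting carbocation-like character. It expected a moderately stretched C4-H4, with the proton about shared.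

Both energies and geometries come from a neural network potential named OrbMol v2. The potential was trained to match ωB97M-V in def2-TZVPD. Electronic energies were corrected by a small network taught on similar steps at the potential's target DFT level. In what follows, barriers count from the minimum at the start of the path, in gas-phase electronic energy.

For this step the calculation returns a barrier that comes to 39.4 kcal/mol. The blind forecast of 44.0 kcal/mol for the barrier proved 4.6 kcal/mol too high. The overall energy of the step appears as a 0.7 kcal/mol reaction energy, between the path's two minima, with the products still together as one complex. The path was traced from one starting conformer.

On the bonds themselves, the Wiberg bond orders come from GFN2-xTB. The reactant has an O1-C3 distance of 1.44 Å at the start of the path, and the saddle point has an O1-C3 distance of 1.65 Å in the transition structure. The forecast of 2.20 Å for O1-C3 ended up 0.55 Å too long.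

The saddle point has a bond order of 0.64 for O1-C3, a bond order of 1.36 for C9-O5 and a bond order of 1.44 for C9-O1. The same structure also shows a bond order of 1.11 for C3-C4. On the oxygen side of H4, the transition state has an O5-H4 separation of 1.03 Å in the transition state and a bond order of 0.70 for O5-H4, and the product has an O5-H4 length of 0.97 Å at the end of the path.

On the carbon side of H4, the transition state has a bond order of 0.12 for C4-H4 at the saddle point. The reactant has C4-H4 measuring 1.09 Å at the path's reactant end, and the transition state has C4-H4 at 1.77 Å in the transition state. The guess of 1.33 Å for C4-H4 ended up 0.44 Å too short. The guess that breaking of O1-C3 would run ahead did not hold, as the proton transfer is further along at the saddle point. Electronic energies hold no zero-point energy, while a hydrogen moves in this step. Not drawn is a hydrogen bond at the end, from the former H4 to a hydroxyl oxygen.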